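What could the forecaster see, and what not? It had the drawn structures, the list of changing bonds, the level and the medium. It had no number of the calculation.

What do the structures say? The reactant is `C=[C:3](C)[CH2:6][CH2:2][N:5](C)N`. The products are `[CH2:6]=[CH2:2]` and `C=[C:3](C)[N:5](C)N`. In the reactant, C3 is bonded to C6, C6 to C2, and C2 to N5. In the products, N5 is bonded to C3, and the two methylene carbons make up a molecule of their own. N5-C3 forms. C6-C3 breaks, and C2-N5 breaks. C2-C6 rises to a double bond. No hydrogen changes its place. At the transition state the reacting atoms form a ring of four atoms.

How high did the forecaster think the barrier would be? The forecaster reasoned that a rearrangement of sigma bonds in so small a ring would have poor orbital overlap and would be costly. It reasoned that nothing in the open-chain reactant would push the molecule apart. The forecaster thought the lone pair on N5 would soften the cost, since it could begin to bond to C3 while C6 was still partly attached. The methyl group on C3 was expected to steady positive character there, and the amino group on N5 was expected to donate further. The forecaster concluded that the barrier would remain large even so.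

What lengths did it picture? The forecaster expected the breaking carbon-carbon bond to be the longer of the two it named, since it thought that carbon-carbon bonds stretch further before they break. It expected bond making and bond breaking to stand at about the middle, and it guessed a central transition state.

The RGD1 data set gives the saddle point and the energies: electronic energies at B3LYP-D3/TZVP in the gas phase, each side as the set optimised it, each molecule on its own. Ours, on the set's geometries, are the bond orders (Wiberg, IAO basis) and the IAO charges, at B3LYP-D3(BJ)/def2-SVP. The set assigned the saddle point to this reaction with a trained classifier, and it reports no path followed from it at a DFT level.

How long is the new bond at the saddle point? The optimised structure has N5-C3 measuring 1.54 Å at the transition state. The forecast of 2.00 Å for N5-C3 is 0.46 Å longer than the calculated value.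

And the carbon-carbon bond that breaks? The same structure shows C6-C3 measuring 2.26 Å. On this distance, the forecast of 2.15 Å for C6-C3 is 0.11 Å shorter than the calculated value and counts as a hit. The other breaking bond appears as C2-N5 measuring 1.60 Å.

How far has each bond come? In terms of bond order, N5-C3 stands at 77% of its change in bond order, and C6-C3 stands at 66% of its change in bond order. C2-N5 stands at 23% of its change in bond order. The three forming and breaking bonds have made 55% of their change in bond order on average. As to where the saddle point lies: the blind forecast that the transition state would be central holds: the transition state is central.

What of the energies? For the products the data set reports a 19.5 kcal/mol reaction energy. The way back has a reverse barrier above the separate products that comes to 62.2 kcal/mol. In the forward direction the calculation gives a barrier of 81.8 kcal/mol above the reactant. The blind forecast of 58.0 kcal/mol for the barrier lies 23.8 kcal/mol under the calculated value.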